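On the board we have `[H]/[N:8]=[CH:5]/[N:6](C)[OH:3].C[CH2:9]C>>C[N@H+:6]([O-:3])[C@@H:5]([NH2:8])[CH:9](C)C`. Let us start with what sits where. N6 carries a methyl group and the oxygen O3, and O3 carries H3. C5 is bonded to N6 and double-bonded to N8, and it has one hydrogen of its own. N8 carries a single hydrogen. On the other partner, propane, C9 is the central carbon: it bears two methyl groups, H9 and one further hydrogen.

Now we read the drawn product. C5 carries N6, N8, its own hydrogen and C9. N6 carries the former H9, the methyl group, C5 and O3. N8 has gained H3, and O3 has lost it. So three bonds must form, H9-N6, C9-C5 and N8-H3, and two must break, C9-H9 and O3-H3. C5-N8 drops to a single bond.

Before we look at any number, let us hear what a forecaster made of these structures. The forecaster pictured a four-center exchange in which an unactivated alkane bond would break while new carbon-carbon and nitrogen-hydrogen bonds would form. It reasoned that H9 would not be acidic and that N6 would be a poor acceptor for a hydride-like hydrogen. It thought that the methyl groups on C9 would donate only weakly and that C5 would be only mildly electrophilic. The forecaster concluded that such a transition state would get no real stabilization and that the barrier should be very high.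

The forecaster argued that the alkane bond would have to be nearly broken before the new bonds could compensate, so it expected a late transition state. It pictured the shift of H9 to N6 and the formation of C9-C5 as the events that would define that transition state. It reasoned that the transfer of H3 from O3 to N8 should be intrinsically cheap, and it expected that transfer to lag behind the shift of H9. The forecaster expected H3 to slide across only on the descent, so it concluded that the path would run in two stages through a single transition state.

Now we follow the path from the reactant end, and we fix our conventions on the board: what follows is electronic energy at B3LYP-D3(BJ)/def2-SVP in the gas phase wherever nothing else is named, with each barrier counted from the complex of the two partners. For the bonds we add that bond orders are Wiberg bond orders in the IAO basis and charges are IAO charges.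

Where does the saddle point sit? The transition state lies at 23% of the stretch of the path in which the bonds change. The blind forecast that the transition state would be late does not hold: judged by how far the bond changes have come, the transition state is early.

Let us stop at that point and look at the atoms in motion: H9 between C9 and N6, the pair C9 and C5, and H3 with O3 and N8 on either side of it. 23% into the stretch of the path in which the bonds change, the electronic energy at B3LYP-D3(BJ)/def2-SVP in the gas phase stands at 77.0 kcal/mol above the complex of the two partners; H9-N6 is 1.17 Å long (bond order 0.55), C9-C5 is 2.28 Å long (0.32), N8-H3 is 1.74 Å long (0.15), C9-H9 is 1.61 Å long (0.24), O3-H3 is 1.01 Å long (0.72). The computed climb to this point comes out as a barrier of 77.0 kcal/mol in electronic energy above the complex of the two partners at B3LYP-D3(BJ)/def2-SVP in the gas phase. Beside it we write a barrier of 79.8 kcal/mol in electronic energy above the complex of the two partners at ωB97M-V/def2-TZVP//B3LYP-D3(BJ)/def2-SVP in the gas phase. On the height of the climb, the blind forecast of 62.0 kcal/mol for the barrier in electronic energy above the complex of the two partners at B3LYP-D3(BJ)/def2-SVP in the gas phase came out 15.0 kcal/mol too low.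

How do the bonds compare with one another at this saddle point? At the transition state, C9-H9 is further along than C9-C5, and at the transition state, C9-C5 is less advanced than H9-N6. At the transition state, N8-H3 is less advanced than C9-C5, and N8-H3 and O3-H3 are about equally far along at the transition state.

Do the bonds change together or one after the other? We mark on the path the midpoint of each new bond in turn. H9-N6 is half changed at 20% of the stretch of the path in which the bonds change. C9-C5 is half changed at 33% of that stretch. N8-H3 is half changed at 82% of that stretch. Turning to the sequence of the bonds, the blind forecast that H9-N6 would change before N8-H3 along the path holds: along the path N8-H3 lags behind H9-N6. Along the path N8-H3 lags behind C9-C5, and along the path N8-H3 and O3-H3 change together. As for the shape of the whole path, the blind forecast that the path would run in two stages does not hold: the path has a single stage.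

We move on along the path to one more point. The atoms to watch there are H3, with O3 on one side and N8 on the other, and the pair C9 and C5. 98% into the stretch of the path in which the bonds change, the electronic energy at B3LYP-D3(BJ)/def2-SVP in the gas phase stands at 22.6 kcal/mol above the complex of the two partners; H9-N6 is 1.03 Å long (bond order 0.86), C9-C5 is 1.60 Å long (0.94), N8-H3 is 1.05 Å long (0.76), C9-H9 is 2.31 Å long (0.00), O3-H3 is 1.61 Å long (0.15). At 98% of that stretch the path is not yet at its end: the energy there lies 13.3 kcal/mol above the minimum at the product end of the path. The calculation gives a reaction energy in electronic energy between the minima at the two ends of the path at B3LYP-D3(BJ)/def2-SVP in the gas phase that comes to 9.3 kcal/mol.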